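The forecaster saw the structures, the changing bonds, the level and the medium. No energy, length or bond order of the calculation was open to it. The reaction as drawn is `C[C:3]1(C)[S:7][CH:2]=[CH:8][CH:4]=[C:1]1c1cc(F)cc(F)c1>>C[C:3](C)=[C:1](c1cc(F)cc(F)c1)/[CH:4]=[CH:8]\[CH:2]=[S:7]`. As drawn, from left to right, this step is a six-electron ring opening of a 2H-thiopyran, in which the bond from sulfur to the saturated ring carbon breaks, to an open-chain thiocarbonyl compound with a cis middle double bond. The closed form is a six-membered ring. Going round it, S7 is bonded to C2, C2 to C8 by a double bond, C8 to C4, C4 to C1 by a double bond, C1 to C3 and C3 back to S7. C3 is the saturated ring carbon and bears the two methyl groups, while C1 bears the difluorophenyl group. In the open chain S7-C3 is gone. S7-C2, C3-C1 and C4-C8 each rises to a double bond, and C1-C4 and C8-C2 each drops to a single bond. Sulfur thus ends as the terminal atom of a thiocarbonyl group, and C3 and C1 end as the two carbons of a tetrasubstituted alkene.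

The forecaster argued that the two methyl groups would stabilise any partial positive character at C3. It reasoned that this would lower the barrier. The difluorophenyl group on C1 was expected to conjugate with the forming C1-C3 double bond and to give the transition state some help. The forecaster judged a thiocarbonyl to be a weak and reluctant double bond. The open form should therefore lie above the closed ring. From a soft carbon-sulfur bond and an uphill opening the forecaster inferred a single figure for the barrier. The transition state should shift toward the product lying above it. The forecaster thought that the orbital reorganization would stay fairly symmetric, and it concluded that the transition state would be central. The breaking bond should have to stretch appreciably, and the forecaster guessed a length for it at the saddle point.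

The calculated path comes next. The path runs in one stage. The saddle point on it carries a single imaginary frequency of 214i cm-1. The breaking bond is the natural place to begin. The optimised structures have S7-C3 measuring 1.87 Å at the reactant end of the path and S7-C3 measuring 2.65 Å at the transition state. The forecast of 2.35 Å for S7-C3 is 0.30 Å shorter than the calculated value.

How high is the climb from the closed ring? Barriers are counted from the reactant at its lowest located minimum; unless something else is named they are given in electronic energy, in the gas phase, at ωB97M-V/def2-TZVP//B3LYP-D3(BJ)/def2-SVP. The opening of the ring meets a barrier in electronic energy above the reactant at its lowest located minimum at ωB97M-V/def2-TZVP//B3LYP-D3(BJ)/def2-SVP in the gas phase that comes to 30.7 kcal/mol. The blind forecast of 27.0 kcal/mol for the barrier in electronic energy above the reactant at its lowest located minimum at ωB97M-V/def2-TZVP//B3LYP-D3(BJ)/def2-SVP in the gas phase lies 3.7 kcal/mol under the calculated value. For the step as a whole the calculation returns a 19.4 kcal/mol reaction energy in electronic energy between the separate, relaxed molecules of the two sides at ωB97M-V/def2-TZVP//B3LYP-D3(BJ)/def2-SVP in the gas phase.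

The look of the transition state is the remaining question. By bond order is meant the Wiberg bond order in the IAO basis, by charge the IAO charge, at B3LYP-D3(BJ)/def2-SVP. How far has each bond come at the saddle point? The breaking bond shows an S7-C3 bond order of 0.27 at the transition state. S7-C3 has covered 73% of the way to its product bond order. The three bonds drawn double in the open chain show an S7-C2 bond order of 1.57, a C3-C1 bond order of 1.42 and a C4-C8 bond order of 1.48. The two bonds drawn double in the ring show a C1-C4 bond order of 1.30 and a C8-C2 bond order of 1.35. The blind forecast that the transition state would be central does not hold: the saddle point is late.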